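`CC(=O)/[CH:7]=[N+:8](\C)[CH2-:5].FC(F)(F)[CH:4]=[CH2:2]`

You have to make C7-C4 and C5-C2, and C4-C2 drops to a single bond, in this reaction: `CC(=O)/[CH:7]=[N+:8](\C)[CH2-:5].FC(F)(F)[CH:4]=[CH2:2]>>CC(=O)[C@H:7]1[N:8](C)[CH2:5][CH2:2][C@@H:4]1C(F)(F)F`. The step drawn here, read from left to right, is a 1,3-dipolar cycloaddition of an azomethine ylide to an alkene.

What do you have on the left? The first molecule is the ylide. C5 is a methylene end with a formal negative charge, and it is bonded to N8, which has a formal positive charge and a methyl group and is double-bonded to C7. C7 holds one hydrogen and an acetyl group. The second molecule is the alkene. C2 is its methylene end, and C4 holds one hydrogen and the trifluoromethyl group.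

And on the right? You have one neutral molecule with a five-membered ring. Walk round it: N8, C5, C2, C4, C7, and back to N8. What is gone from the left side? No atom leaves its molecule. The formal charges on C5 and N8 are gone, and the double bond from N8 to C7 is a single bond in the ring. Where are the stereocentres? The product is drawn with two, at C7 and at C4, and each of these ring carbons keeps its one hydrogen beside its group.

Reaction energies are differences between the separate, relaxed molecules of the two sides; all energies are electronic energies in the gas phase; both levels are run on one set of geometries, from B3LYP-D3(BJ)/def2-SVP. This step's reaction energy reads -57.1 kcal/mol at B3LYP-D3(BJ)/def2-SVP and -63.2 kcal/mol at ωB97M-V/def2-TZVP: the reaction energy shifts by -6.1 kcal/mol. Within the class, over 449 counted steps, the same change of level shifts the reaction energy by -6.9 kcal/mol in the median, by -8.5 kcal/mol to -5.0 kcal/mol in eight of ten; among those counted, this step lies inside that span. As to a further step of the class, take 6.9 kcal/mol off the value at B3LYP-D3(BJ)/def2-SVP, and the result estimates that step's reaction energy at ωB97M-V/def2-TZVP, with a margin of 1.9 kcal/mol (how far that span reaches from its median); the margin tells how well the one level can stand in for the other in this class, not how accurate either is. On this step: -57.1 kcal/mol less 6.9 kcal/mol gives -64.0 kcal/mol, against -63.2 kcal/mol at ωB97M-V/def2-TZVP, a gap of 0.8 kcal/mol, inside the margin.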